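`c1ccc([CH:9]=[N+:6]=[N-:8])cc1.CC[C:4]#[CH:3]`

One group separates these two reactions: the alkyne carbon C4 carries an ethyl group in `C#CCC` and a methoxymethyl group in `C#CCOC`. Everything else is shared. The partner in both is the diazo compound `[N-:8]=[N+:6]=[CH:9]c1ccccc1`, whose carbon C9 bears a phenyl ring and whose terminal nitrogen is N8. The ethyl member is drawn as `c1ccc([CH:9]=[N+:6]=[N-:8])cc1.CC[C:4]#[CH:3]>>CC[C:4]1=[CH:3][C@H:9](c2ccccc2)[N:6]=[N:8]1`, and the methoxymethyl member as `c1ccc([CH:9]=[N+:6]=[N-:8])cc1.COC[C:4]#[CH:3]>>COC[C:4]1=[CH:3][C@H:9](c2ccccc2)[N:6]=[N:8]1`.

As drawn, C9-C3 forms, N8-C4 forms, and a ring of five atoms closes in the product. C3-C4 drops to a double bond and C9-N6 drops to a single bond. The varied group stands directly on C4, an atom that gains a bond, and one atom away from C3, the other alkyne carbon, which gains one too. Three questions are open. How high is the barrier in each member? What does the transition state look like at C4 and beyond it? Where does each step end?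

The barrier comes first, and unless something else is named, an energy here is an electronic energy at ωB97M-V/def2-TZVP on geometries from B3LYP-D3(BJ)/def2-SVP in the gas phase and a barrier is counted from the separated molecules. Between the two alkynes, going from the methoxymethyl member to the ethyl member raises the barrier in electronic energy above the separated molecules at ωB97M-V/def2-TZVP//B3LYP-D3(BJ)/def2-SVP in the gas phase by 2.4 kcal/mol, from 14.5 kcal/mol to 16.9 kcal/mol.

Now the two transition states, side by side. The charges are IAO charges and the bond orders are of Wiberg's kind, in the IAO basis, at B3LYP-D3(BJ)/def2-SVP, and the transition state is early in both members. The bond to ask about at the outset is N8-C4, on the atom that carries the group; then comes C9-C3, at the other alkyne carbon. How far has each one come, and what charges sit on the atoms around them? The two members are about the same in the share of its change in bond order that C9-C3 has made, the share of its change in bond order that N8-C4 has made, the charge on C9, the charge on N8 and the charge on C3, all at the transition state.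

That leaves the atom bearing the group. What charge does C4 carry? In the calculation, the charge on C4 at the transition state of the ethyl member, -0.05 e, is more positive than that at the transition state of the methoxymethyl member, -0.08 e.

Where does the step end, once the ring has closed? For the finished ring, the reaction energy in electronic energy between the separate, relaxed molecules of the two sides at ωB97M-V/def2-TZVP//B3LYP-D3(BJ)/def2-SVP in the gas phase for the methoxymethyl member, -54.5 kcal/mol, is lower than that for the ethyl member, -53.4 kcal/mol.

One question remains: how do the barriers look on the optimised geometries themselves? There, the barrier in electronic energy above the separated molecules at B3LYP-D3(BJ)/def2-SVP in the gas phase for the methoxymethyl member, 11.2 kcal/mol, is lower than that for the ethyl member, 13.5 kcal/mol.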